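`[C:7](c1c(ccc(Cl)c1)-n1nccn1)(=[O:1])[N:3]1[C@H:8]([C@H:10]([NH:2]c2ncc(cc2)C(F)(F)F)[CH2:4][CH2:9][CH2:5]1)[CH3:6]`

Take first what stays the same: every bond, the stereocentres at C8 and C10, and the amide on N3 are there on both sides of the step, and start and end are drawn alike.

`[C:7](c1c(ccc(Cl)c1)-n1nccn1)(=[O:1])[N:3]1[C@H:8]([C@H:10]([NH:2]c2ncc(cc2)C(F)(F)F)[CH2:4][CH2:9][CH2:5]1)[CH3:6]`

The moving part runs C8-C10-C4-C9-C5-N3, with N3 bonded back to C8 to complete the ring. Methyl C6 hangs on C8, and amino nitrogen N2 hangs on C10. The motion is a piperidine ring leaving its chair. Outside the ring, N2 carries a pyridine with a trifluoromethyl group, and carbonyl C7 on N3 leads to a chlorinated benzene ring bearing a triazole. The energies and structures rest on a neural network potential, OrbMol v2. Where do the two ring groups stand? C6 on C8 is axial and N2 on C10 is axial in the starting chair. And where does the ring go? The two minima are a chair and a twist-boat.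

A forecaster studied the drawing and reasoned from the amide nitrogen N3: being planar, it had already flattened the ring atoms around it, which promised an exit from the chair a little easier than in cyclohexane. Methyl C6 was taken to sit axial to avoid the amide plane, and the forecaster pictured a twist-boat that kept C6 pseudo-axial and roughly perpendicular to that plane. The cost was charged to eclipsing along C10-C4 and C9-C5 at the transition state, to a strained torsion about C8-C10, and to a gauche penalty as C6 and N2 left their anti arrangement. Against this the forecaster set relief, with axial C6 and axial N2 each shedding syn-axial contacts with ring hydrogens on C4, C5 and C9. The hydrogen on N2 was thought to drift toward O1 or the aryl triazole, a contact that would favour the end form a little in the gas phase, while the aminopyridine swung outward freely. The forecaster settled on a normal barrier and a twist-boat somewhat less unfavourable than in the parent ring.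

Now hold that forecast against the calculation. The potential mimics ωB97M-V with def2-TZVPD. What did the path cost? The zero is the starting form, with gas-phase electronic energy. This step carries a 7.5 kcal/mol barrier. The path began from a single starting conformer. The guess for the barrier, 10.5 kcal/mol, came out 3.0 kcal/mol too high. The end lies 3.2 kcal/mol above the start. The guess for the end minus the start, 4.5 kcal/mol, ended up 1.3 kcal/mol too high. The twist-boat faces a barrier of 4.3 kcal/mol for the way back.

You can find the bonds at N3, to C5, C8 and C7, in the drawing. What does the amide nitrogen do along the way? The sum of the three bond angles at N3 goes from about 360° in the chair to 359° in the transition state and to about 360° in the twist-boat. At the saddle point the departure from flat about N3-C7 comes to about 5°.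

And what of the ring's other chair? A chair with an axial group need not be the lower of the ring's two chairs. The inverted chair lies beyond this step and was not calculated.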